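Put yourself in the forecaster's place. The forecaster could see the two structures and the bonds that change, and it could see the level and the medium. It could see no number of the calculation, neither a length nor an energy. You get the same view: `Cl[C:1]([CH:10]=[C:8]=[O:5])=[O:4].C[C:7](c1ccccc1F)=[O:6]>>C[C@@:7]1(c2ccccc2F)[O:4][C:1](Cl)=[CH:10][C:8](=[O:5])[O:6]1`.

The step drawn here, read from left to right, is a [4+2] cycloaddition of an alpha-oxoketene with a carbonyl compound to a 1,3-dioxin-4-one.

Partner A is `[O:5]=[C:8]=[CH:10][C:1](=[O:4])Cl`, which bears C1, O4, O5, C8 and C10, and partner B is `C[C:7](=[O:6])c1ccccc1F`, which bears O6 and C7.

What can you read off the drawing? Two bonds form, O4-C7 and C8-O6. The product carries a six-membered ring with two oxygens in it. C7 bears a methyl group and an ortho-fluorinated aryl ring, and C1 keeps its chlorine.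

So where does somebody with only these structures go from there? The forecaster reasoned that the central ketene carbon C8 should be by far the most electrophilic site. It argued that the acid chloride carbonyl conjugated through C10 would pull still harder on that carbon. The forecaster expected the ketone oxygen O6 to be the natural nucleophile and C8-O6 to be well advanced at the transition state. The forecaster expected O4-C7 to lag well behind, because the acyl oxygen should be a relatively weak nucleophile and the ketone carbon C7 should be hard to approach. From this it guessed a distance for each of the two bonds. The forecaster concluded that the transition state should sit in the central region of the path.

And the height of the barrier? The forecaster reasoned that two opposing effects would moderate it. The chloro-acyl substituent should activate the ketene, while a ketone would be a poorer partner than an aldehyde. The aryl and methyl groups should also hinder the approach to C7. From these effects it guessed a figure for the barrier.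

Now to the calculation. What do you find at the ketene carbon? The optimised structure has C8-O6 at 1.67 Å at the transition state. The forecast of 1.85 Å for C8-O6 is 0.18 Å longer than the calculated value. Compare that with C8-O6 at 1.39 Å at the product end of the path.

And at the ketone carbon, where the other new bond closes? Here the calculation has O4-C7 at 2.25 Å at the transition state. The forecast of 2.20 Å for O4-C7 is 0.05 Å shorter than the calculated value and counts as a hit. Compare that with O4-C7 at 1.45 Å at the product end of the path.

How much bond does each distance stand for? You need bond orders for that, and the charges are IAO charges and the bond orders are of Wiberg's kind, in the IAO basis, at B3LYP-D3(BJ)/def2-SVP. The two forming bonds appear as C8-O6 with a bond order of 0.54 at the transition state and O4-C7 with a bond order of 0.13. How far has each one come? C8-O6 has covered 55% of the way to its product bond order, and O4-C7 has covered 15% of the way to its product bond order. On average the two forming bonds stand at 35% of their change in bond order.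

Where on the path does that put the saddle point? The blind forecast that the transition state would be central does not hold: this is an early transition state.

What is happening inside partner A meanwhile? The calculation has C1-C10 with a bond order of 1.29 at the transition state, C10-C8 with a bond order of 1.34 and O4-C1 with a bond order of 1.64. The ketene oxygen stays bound in O5-C8 with a bond order of 1.88. Partner B shows C7-O6 with a bond order of 1.48.

How much charge has crossed between the two molecules? Partner A has taken up 0.31 e of charge at the transition state, and partner B has given up 0.31 e of charge at the transition state. Which pair of frontier orbitals lies closer? The gap from the HOMO of partner A to the LUMO of partner B at B3LYP-D3(BJ)/def2-SVP, 6.1 eV, is larger than the gap from the HOMO of partner B to the LUMO of partner A at B3LYP-D3(BJ)/def2-SVP, 4.7 eV.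

Now for the energies. Barriers are counted from the complex of the two partners; unless something else is named they are given in electronic energy, in the gas phase, at ωB97M-V/def2-TZVP//B3LYP-D3(BJ)/def2-SVP. Across the whole path you get a -12.1 kcal/mol reaction energy in electronic energy between the minima at the two ends of the path at ωB97M-V/def2-TZVP//B3LYP-D3(BJ)/def2-SVP in the gas phase.

What does it cost to bend the two partners into shape? The electronic distortion energy of partner A at B3LYP-D3(BJ)/def2-SVP in the gas phase, 25.0 kcal/mol, is larger than that of partner B, 5.7 kcal/mol. Against that cost stands an electronic interaction energy of -30.7 kcal/mol between the two distorted partners at the transition state at B3LYP-D3(BJ)/def2-SVP in the gas phase.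

How high is the climb, then? The calculation gives a barrier of 10.7 kcal/mol in electronic energy above the complex of the two partners at ωB97M-V/def2-TZVP//B3LYP-D3(BJ)/def2-SVP in the gas phase. The blind forecast of 20.0 kcal/mol for the barrier in electronic energy above the complex of the two partners at ωB97M-V/def2-TZVP//B3LYP-D3(BJ)/def2-SVP in the gas phase lies 9.3 kcal/mol over the calculated value.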